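A forecaster working blind on this step could see the structures, the bonds that change and what was asked, and it could see none of the calculated numbers. The step as drawn is `C(O)(=O)C[C@H]1CC[N:8]1CCC=C(c1c(C)ccs1)c1sccc1C.c1cc(ccc1[CH2:4][Br:3])F>>Cc1ccsc1C(=CCC[N@@+:8]1([CH2:4]c2ccc(F)cc2)CC[C@@H]1CC(=O)O)c1sccc1C.[Br-:3]`. In kind, the step is a displacement of halide from an alkyl halide by a tertiary amine. N8 stands in a four-membered ring, and C4 is the methylene carbon that carries Br3 and the fluorinated ring. N8-C4 forms and C4-Br3 breaks. In the product N8 bears a positive charge and Br3 is bromide.

The forecaster reasoned that two neutral partners would give a separated cation and anion with nothing to shelter the growing charges, and that this should push the barrier up. It expected the benzylic position to help C4 through overlap with the ring. The forecaster argued that the small ring would leave the lone pair of N8 exposed. The forecaster judged the carboxylic acid to be the main influence, since its proton might reach toward the departing bromide. It reasoned that an acid bound to N8 in the reactants would have to give up that contact. The forecaster concluded that these effects would partly cancel. At the transition state it expected C4-Br3 to be stretched and N8-C4 to be open compared with the final bond, and it reasoned that a benzylic centre would favour fairly long values for both.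

What remains is the calculation. Both energies and geometries are those of the neural network potential OrbMol v2. In what follows, the scale is gas-phase electronic energy, from the complex of both partners, except where stated. The calculation arrives at a barrier of 22.1 kcal/mol. The blind guess of 19.0 kcal/mol for the barrier turned out 3.1 kcal/mol too low. A single starting conformer lies behind the barrier.

Now the structure of the saddle point, which has N8-C4-Br3 at 161° at the saddle point. For the two changing bonds, the charges and the Wiberg bond orders stem from GFN2-xTB. This structure carries a bond order of 0.27 for N8-C4 in the transition structure beside a bond order of 0.52 for C4-Br3.

The lengths complete the comparison. The product shows N8-C4 of length 1.50 Å at the path's end, and the saddle point shows N8-C4 measuring 2.12 Å in the transition state. The forecast of 2.10 Å for N8-C4 turned out 0.02 Å too short. The reactant shows C4-Br3 measuring 1.97 Å at the reactant end, and the saddle point shows C4-Br3 measuring 2.52 Å at the saddle point. The forecast of 2.50 Å for C4-Br3 proved 0.02 Å too short. The potential imitates ωB97M-V in def2-TZVPD.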